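At the reactant end of the path, before any bond has started to change, the nitrile oxide `[O-][N+]#CCl` and the alkyne `C#CCc1ccc(OC)cc1` stand as two separate molecules, and the reaction as drawn is `Cl[C:2]#[N+:7][O-:5].COc1ccc(C[C:3]#[CH:1])cc1>>COc1ccc(C[c:3]2[o:5][n:7][c:2](Cl)[cH:1]2)cc1`. As drawn, from left to right, this step is a 1,3-dipolar cycloaddition of a nitrile oxide to an alkyne. The nitrile oxide is a short chain of atoms. Chlorine sits on C2, C2 is triply bonded to N7, and N7 is singly bonded to O5. N7 carries the formal positive charge and O5 the formal negative charge, and N7 is the one neighbour of O5. In the alkyne, the triple bond lies between C1 and C3. C1 is the terminal carbon and bears a hydrogen. C3 bears a methylene group, and that methylene group links it to a benzene ring with a methoxy group para to the link. The chlorine on C2 and the methylene group on C3 are thus the two substituents at the carbons that react, while the hydrogen on C1 is the third group there.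

Four atoms gain a new neighbour in this step. C2-C1 forms, joining the carbon that bears chlorine to the carbon that bears hydrogen. O5-C3 forms, joining the oxygen end of the nitrile oxide to the carbon that bears the methylene group. These are the two new bonds, and no bond breaks: every pair of atoms bonded in the reactants remains bonded in the product. The product `COc1ccc(C[c:3]2[cH:1][c:2](Cl)[n:7][o:5]2)cc1` holds a ring of five atoms with oxygen and nitrogen as neighbours, and it carries no formal charges. Going round that ring from O5, the atoms run N7, C2, C1, C3 and back to O5. Chlorine remains on C2, next to N7, and the methylene group remains on C3, next to O5, with C1 and its hydrogen between the two carbons. With the ring drawn in localised bonds, C1-C3 drops to a double bond, C2-N7 drops to a double bond, and N7-O5 is drawn single on both sides. At the saddle point, C2, N7, O5, C3 and C1 form a ring of five atoms.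

At B3LYP-D3(BJ)/def2-SVP in the gas phase: electronic energies, counted from the complex of the two partners; a bond's progress is the share made of its change in Wiberg bond order between the path's two ends. The barrier comes to 13.9 kcal/mol, the reaction energy to -85.3 kcal/mol. The saddle point in numbers: C2-C1 2.28 Å (bond order 0.22) and O5-C3 2.50 Å (bond order 0.14). 15%: so far, on the mean, the two forming bonds have come at the saddle point; over 129 steps of the class, computed alike, the median is 18%, and the middle eight tenths run from 16% to 20%: this step lies at the lower edge of that span, within a point of its end. Up to a reaction energy of -76.2 kcal/mol, their median, these steps make up the more downhill half, with saddle points at a median of 17%; the other half at 19%: in this class the bonds have come less far at the saddle points of the more downhill steps; this step is of the more downhill half. Over 154 classes computed alike the classes' saddle points lie at a median of 26% in the most downhill third of the classes, by their median reaction energies (-108.0 kcal/mol to -35.0 kcal/mol), of 39% in the middle third and of 51% in the third at the uphill end (-10.0 kcal/mol to +38.3 kcal/mol); this step's class, at -76.2 kcal/mol, stands in the first third; for related steps textbooks know this direction, the more downhill the earlier the saddle point, as the Hammond postulate. On a next step of this step's class allow for 2 points to either side of the class's median: eight of ten or more of its steps lie within that; less far the more downhill that next step is.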